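A: The drawing first: `COc1c[c:11](-[c:9]2cs[cH:1][c:4]2-[c:2]2[cH:6]ccc(OC)[c:8]2[F:10])[cH:5]c(OC)c1OC`.

B: From the far end, three methoxy groups sit in a row on a six-membered ring, and C11 of that ring joins C9 of the thiophene. C4, beside C9 in the five-membered ring, bonds to C2 of a second six-membered ring, where C8 holds a fluorine and a methoxy group sits beside it.

A: The moving part is C4-C2, then. What does it do?

B: The motion is a rotation about the bond between two aromatic rings, by way of the flat form.

A: What flanks that bond?

B: Next to the axis, C9 bears an aryl ring, C1 bears a hydrogen, C8 bears a fluorine and C6 bears a hydrogen.

A: Where do the numbers come from?

B: The neural network potential OrbMol v2 supplied both energies and geometries.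

A: What does the passage bring face to face?

B: Going through the plane brings C9 past C6 and C1 past C8. Only this passage was computed, not the one that brings C9 past C8.

A: The forecaster judged that this pairing spared the fluorine from the aryl-bearing carbon, leaving H6 against C11 and its ring as the main clash. The forecaster reasoned that this ring could turn to present its face to H6 while C4 and C9 bent their outer bonds apart. The wide exterior angles of the five-membered ring, the forecaster thought, splayed the substituents further apart than a six-membered ring would. The contact of fluorine with H1 seemed mild to the forecaster, perhaps faintly attractive, though still a cost at short range. The forecaster saw little effect from the remote methoxy groups, apart from the one beside fluorine, which stiffened C8 a little. The forecaster took the start to be twisted and supposed that conjugation gained in the flat form offset part of the strain, leaving a moderate barrier.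

B: What did the calculation find for the twist?

A: The angle between the two ring planes moves from about 55° through 0° in the transition structure to about 55°. The forecast of 55° for the twist at the start met the computed value. The group joined through C9-C11 turns as well.

B: What does the top of the path look like?

A: The dihedral angle C9-C4-C2-C8 measures 180° in the transition state. On the edge where C9 faces C6, the closest contact at the transition state is C11···H6 at 2.25 Å. On the edge where C1 faces C8, the closest contact at the transition state is H1···F10 at 2.08 Å. At the saddle point C4-C2 is 1.49 Å; it is 1.48 Å in the form it leaves and 1.48 Å in the form it reaches. The angle C4-C2-C6 reads 122° in the transition state, against 121° in the form it leaves and 121° in the form it reaches.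

B: What was the source trained on?

A: The potential imitates ωB97M-V with def2-TZVPD.

B: And the energies?

A: Barriers start from the starting minimum, in gas-phase electronic energy. This passage carries a 5.3 kcal/mol barrier. The path was followed from a single initial conformer. The guess for the barrier, 7.5 kcal/mol, proved 2.2 kcal/mol too high. The end minus the start comes to 0.0 kcal/mol, and the two count as level.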